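Read as drawn, `O=[N+]([O-])c1cccc(-c2ccc[c:5]([N+:3]#[C-:7])c2)c1>>O=[N+]([O-])c1cccc(-c2ccc[c:5]([C:7]#[N:3])c2)c1` carries an isocyano group on ring carbon C5 of a biphenyl, with a nitro group on the second ring. The step drawn here, read from left to right, is a rearrangement of an isocyanide to a nitrile.

In the reactant, C5 is bonded through N3 to the terminal carbon C7. N3 carries a formal positive charge and C7 a formal negative charge, and a triple bond joins the two. C7 bears no hydrogen and no substituent. Each ring carbon next to C5 bears one hydrogen, and one of these two neighbours is bonded in turn to the ring carbon that holds the second ring, which places the isocyano group meta to the bond between the rings. The second ring is also a six-membered carbon ring, with its nitro group meta to that same bond. The nitrogen of the nitro group carries a formal positive charge and one of its oxygens a formal negative charge, and these atoms stand outside the reacting set.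

Two bonds change, one of each kind: C5-N3 breaks, and C5-C7 forms. The nitro group, the bond between the rings and every ring hydrogen are drawn alike on both sides of the arrow. In the product, C5 bears C7 where it bore N3, N3 is the terminal atom, and neither N3 nor C7 has a formal charge, while the triple bond between these two atoms stands as drawn in the reactant.

Counted from the reactant at its lowest located minimum: electronic energies, gas phase, geometries from B3LYP-D3(BJ)/def2-SVP throughout. This step's barrier reads 42.2 kcal/mol at B3LYP-D3(BJ)/def2-SVP and 39.4 kcal/mol at B3LYP-D3(BJ)/def2-TZVP, a move by -2.8 kcal/mol. Eight of ten of the 192 steps of its class computed alike show a move between -3.4 kcal/mol and -2.5 kcal/mol, with a median of -2.8 kcal/mol: this step lies inside that span. What to allow for on a next step of this class computed alike: 0.6 kcal/mol around the barrier at B3LYP-D3(BJ)/def2-SVP with the class's median added, as in eight of ten or more of these steps. For this step the sum is 39.4 kcal/mol and the barrier at B3LYP-D3(BJ)/def2-TZVP 39.4 kcal/mol: 0.0 kcal/mol apart, within the allowance.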